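`CN[CH:8]=[CH2:9].C[O:1][CH3:2]`

Two bonds have to be made and one broken. C2-C9 forms. O1-C8 forms. C2-O1 breaks. I commit to that list and read the structures against it.

The reactants are `CN[CH:8]=[CH2:9]` and `C[O:1][CH3:2]`. In the ether, O1 carries two methyl groups, and C2 is one of them. In the other reactant, C8 and C9 share a double bond. C8 bears the methylamino nitrogen and one hydrogen. C9 is the terminal methylene carbon. The product is `CN[CH:8]([O:1]C)[CH2:9][CH3:2]`. There C8 holds both the nitrogen and O1, and C2 sits on C9 as the tip of an ethyl group. C8-C9 drops to a single bond. So the methyl group and the methoxy group add to the two carbons of the double bond.

The four reacting atoms are O1, C2, C9 and C8. Each is tied to the next by a changing bond, so they close a ring of four atoms at the saddle point.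

Now my questions. How long are the three forming and breaking bonds at the saddle point? Which of the two new bonds has come further? Is the saddle point nearer in character to the reactants or to the product?

Geometry comes before anything else, and the calculation gives lengths of 2.24 Å for C2-C9 and 2.38 Å for O1-C8 and 2.11 Å for C2-O1 at the transition state.

Lengths of different kinds of bond are awkward to weigh against each other, and I want bond orders. A word on terms: by bond order is meant the Wiberg bond order in the IAO basis, by charge the IAO charge, at B3LYP-D3(BJ)/def2-SVP on the data set's geometries. For the two new bonds the calculation finds that the bond order of C2-C9 at the transition state, 0.42, is larger than that of O1-C8, 0.14. Counted as shares of each bond's own change, C2-C9 has made 41% of its change in bond order at the transition state, and O1-C8 has made 16% of its change in bond order. On these two new bonds: at the transition state, O1-C8 is less advanced than C2-C9. For the breaking bond, C2-O1 has made 54% of its change in bond order at the transition state. Against the new bond to oxygen: at the transition state, C2-O1 is further along than O1-C8.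

What about the double bond? The calculation gives a bond order of 1.45 for C8-C9 at the transition state.

Where does the charge sit in the four-membered ring? The calculation puts -0.58 e on O1, with 0.09 e on C8. The two carbons of the other new bond carry -0.27 e on C2 and -0.36 e on C9.

Next, the character of the saddle point as a whole. By the calculation, the three forming and breaking bonds have made 37% of their change in bond order on average, and this is an early transition state.

Only now do I turn to energies. For these, the level is B3LYP-D3/TZVP in the gas phase and the energies are given in electronic energy, unless something else is named; a barrier is counted from the separate reactants, each as the data set optimised it on its own. The RGD1 data set reports no path followed from this saddle point at a DFT level; it assigned the saddle point to this reaction with a trained classifier; the energies, at B3LYP-D3/TZVP, are the set's own, and the bond orders and charges are ours, at B3LYP-D3(BJ)/def2-SVP on the set's geometries.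

How high is the climb? The calculation gives a barrier in electronic energy at B3LYP-D3/TZVP in the gas phase (above the separate reactants, each as the data set optimised it on its own) that comes to 73.4 kcal/mol.

How do the two sides compare? The calculation gives a -23.8 kcal/mol reaction energy in electronic energy at B3LYP-D3/TZVP in the gas phase (between the molecules of the two sides, each as the data set optimised it on its own).

And the way back? For that direction the calculation gives a reverse barrier of 97.2 kcal/mol in electronic energy at B3LYP-D3/TZVP in the gas phase (above the product as the data set optimised it on its own). A second calculation, at the more reliable ωB97M-V/def2-TZVP//B3LYP-D3(BJ)/def2-SVP and with each molecule at its lowest located minimum, gives this step a forward barrier of 82.0 kcal/mol.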